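At the reactant end of the path stand two partners, `CC(C)[C:5]#[N+:8][CH2-:3]` and `C[C:9](C)=[N:6]CC#N`, and the drawn product is `CC(C)[C:5]1=[N:8][CH2:3][N:6](CC#N)[C:9]1(C)C`. The step drawn here, read from left to right, is a 1,3-dipolar cycloaddition of a nitrile ylide to an imine. In the first partner C5 carries an isopropyl group and is triply bonded to N8, which bears the formal positive charge. N8 is also bonded to C3, a methylene end that bears the formal negative charge. The chain of C5, N8 and C3 thus has a carbon atom at each of its two ends. In the second partner C9 carries two methyl groups and is doubly bonded to N6. N6 carries one further group, a methylene group that bears the cyano group.

Two bonds form. C5-C9 is a new bond between two carbon atoms, and C3-N6 is a new bond from the methylene end to the imine nitrogen. C9-N6 drops to a single bond, and C5-N8 drops to a double bond. The product carries no formal charges. It holds a five-membered ring. Its members, in sequence, are C5, N8, C3, N6 and C9. C5 keeps the isopropyl group, C9 keeps both methyl groups, and N6 keeps the methylene group with the cyano group.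

The drawing leaves open how high the path climbs between the two ends and what the changing bonds look like at its top. Here the level is B3LYP-D3(BJ)/def2-SVP in the gas phase, energies are told in electronic energy and a barrier is measured from the complex of the two partners, save where something else is named. In what comes, bond orders are Wiberg bond orders in the IAO basis.

Where does the transition state lie? 47% of the stretch of the path in which the bonds change lies before the transition state. The atoms to look at there are C5 and C9, then C3 and N6. Once 47% of the stretch of the path in which the bonds change lies behind, the electronic energy at B3LYP-D3(BJ)/def2-SVP in the gas phase has come to 9.8 kcal/mol above the complex of the two partners; C5-C9 measures 2.18 Å (bond order 0.33), C3-N6 measures 2.51 Å (0.21). How high is the barrier? The calculation gives a 9.8 kcal/mol barrier at B3LYP-D3(BJ)/def2-SVP in the gas phase, in electronic energy, above the complex of the two partners. Beside it stands an 11.0 kcal/mol barrier at ωB97M-V/def2-TZVP//B3LYP-D3(BJ)/def2-SVP in the gas phase, in electronic energy, above the complex of the two partners. Is the transition state early or late? Early or late is judged here by the bond orders: on average the two forming bonds have come 28% of their way at the transition state (early under 40%, late over 60%), which makes it early; the place on the way, in per cent of the stretch, is a second measure. The path has a single stage.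

The next place to look at concerns the same atoms, C5 and C9, then C3 and N6. Once 97% of the stretch of the path in which the bonds change lies behind, the electronic energy at B3LYP-D3(BJ)/def2-SVP in the gas phase has come to 36.3 kcal/mol below the complex of the two partners; C5-C9 measures 1.62 Å (bond order 0.92), C3-N6 measures 1.69 Å (0.88). The point at 97% of that stretch is not the path's end: its energy stands 13.4 kcal/mol above the minimum at the product end of the path. The step as a whole has a -49.7 kcal/mol reaction energy at B3LYP-D3(BJ)/def2-SVP in the gas phase, in electronic energy, between the minima at the two ends of the path. For steps of this kind the more reliable ωB97M-V/def2-TZVP puts the reaction energy about 7 kcal/mol lower than B3LYP-D3(BJ)/def2-SVP does, which would make it about -57 kcal/mol for this step.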